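`CC(C)/[CH:7]=[S+:3]/[O-:5].CS(=O)(=O)[C:4](C)=[CH2:6]`

Start with the ring of five reacting atoms at the saddle point, C7, S3, O5, C6 and C4, and read them off this reaction: `CC(C)/[CH:7]=[S+:3]/[O-:5].CS(=O)(=O)[C:4](C)=[CH2:6]>>CC(C)[C@@H:7]1[S:3][O:5][CH2:6][C@:4]1(C)S(C)(=O)=O`. The step drawn here, read from left to right, is a 1,3-dipolar cycloaddition of a sulfine (a thiocarbonyl oxide) to an alkene. What do you see on the left? The sulfine `CC(C)/[CH:7]=[S+:3]/[O-:5]` has C7 carrying an isopropyl group and a hydrogen. C7 is double-bonded to S3, and S3 carries O5, with a formal plus charge on S3 and a formal minus charge on O5. The alkene `[CH2:6]=[C:4](C)S(C)(=O)=O` has C4 bearing a methyl group and the methylsulfonyl group, and C6 is a methylene end. What must change? Two bonds form, C7-C4 and O5-C6. C7-S3 drops to a single bond. C4-C6 drops to a single bond as well. The saddle point in this calculation is endo, with the methylsulfonyl group as the reference group.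

The saddle point and the minima on both sides were optimised at B3LYP-D3(BJ)/def2-SVP, in the gas phase. Every other level you meet here is a single point on those same geometries. So three questions lie open. What does each other level do to the barrier? How high is the barrier at each level? And what happens to the count when the zero passes from the separated molecules to their complex? What follows is electronic energy at B3LYP-D3(BJ)/def2-SVP in the gas phase wherever nothing else is named, with each barrier counted from the separated molecules.

Take the changes of level ahead of the barriers themselves. In the calculation, going from B3LYP-D3(BJ)/def2-SVP to M06-2X/6-31G(d)//B3LYP-D3(BJ)/def2-SVP, in electronic energy in the gas phase, raises the barrier, counted from the separated molecules, by 4.8 kcal/mol. Next, going from B3LYP-D3(BJ)/def2-SVP to ωB97X-D/def2-SVP//B3LYP-D3(BJ)/def2-SVP, in electronic energy in the gas phase, raises the barrier, counted from the separated molecules, by 6.3 kcal/mol.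

And the barriers, level by level? On the geometries optimised at B3LYP-D3(BJ)/def2-SVP, the saddle point's and those of the minima on both sides, the barrier in electronic energy above the separated molecules in the gas phase comes to 1.4 kcal/mol at B3LYP-D3(BJ)/def2-SVP, 6.2 kcal/mol at M06-2X/6-31G(d) and 7.7 kcal/mol at ωB97X-D/def2-SVP.

Now turn to the other end of the step: the product `CC(C)[C@@H:7]1[S:3][O:5][CH2:6][C@:4]1(C)S(C)(=O)=O`, with its ring closed by C7-C4 and O5-C6. What does the whole step release or cost? The calculation has a reaction energy in electronic energy between the separate, relaxed molecules of the two sides at B3LYP-D3(BJ)/def2-SVP in the gas phase that comes to -43.1 kcal/mol. Next stands a reaction energy in electronic energy between the separate, relaxed molecules of the two sides at M06-2X/6-31G(d)//B3LYP-D3(BJ)/def2-SVP in the gas phase that comes to -48.1 kcal/mol. Last comes a reaction energy in electronic energy between the separate, relaxed molecules of the two sides at ωB97X-D/def2-SVP//B3LYP-D3(BJ)/def2-SVP in the gas phase that comes to -47.0 kcal/mol.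

That leaves the question of the zero. Where do you count from once the two molecules have met in their complex? From there, the calculation arrives at a barrier in electronic energy above the complex of the two partners at B3LYP-D3(BJ)/def2-SVP in the gas phase that comes to 15.3 kcal/mol. Counted from the complex of the two partners the barrier in electronic energy at B3LYP-D3(BJ)/def2-SVP in the gas phase is 13.9 kcal/mol higher than counted from the separated molecules. The depth of the complex is no sharp number here: in a double-zeta basis close partners borrow each other's basis functions, and that lowers both the complex and the transition state by a few kcal/mol against the separated molecules. Outside that comparison, ωB97M-V/def2-TZVP, which benchmarks usually find more accurate, gives this step a barrier of 16.4 kcal/mol above the separated molecules and a reaction energy of -31.2 kcal/mol on the same geometries.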